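`FC(F)(F)c1ccc([N:1]=[N+:4]=[N-:7])cc1.CO/[CH:8]=[CH:5]/C>>CO[C@@H:8]1[N:1](c2ccc(C(F)(F)F)cc2)[N:4]=[N:7][C@H:5]1C`

`C[Si](C)(C)[N:1]=[N+:4]=[N-:7].CO/[CH:8]=[CH:5]/C>>CO[C@H:8]1[N:1]([Si](C)(C)C)[N:4]=[N:7][C@@H:5]1C`

As drawn, from left to right, either reaction is a 1,3-dipolar cycloaddition of an azide to an alkene.

Both reactions share one alkene partner and the same three-nitrogen azide chain, N1, N4 and N7. In the alkene, a double bond joins C8 and C5; C8 carries a methoxy group and C5 a methyl group. In the azide, N1 bears the substituent, N4 is the central atom with a formal positive charge, and N7 is the terminal atom with a formal negative charge.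

Two new bonds are drawn in each reaction: N1-C8 and N7-C5. Every atom connected in the reactants stays connected in the product. C8-C5 drops to a single bond, and N1-N4 drops to a single bond.

The one group that is changed sits on N1, an atom that gains a bond. In the 4-(trifluoromethyl)phenyl member it is a benzene ring, attached to N1 through a ring carbon, with a trifluoromethyl group at the opposite ring position. In the trimethylsilyl member it is a silicon atom carrying three methyl groups, attached directly to N1.

Each product is a triazoline, a five-membered ring of N1, N4, N7, C5 and C8, with no formal charges, a double bond between N4 and N7, and the changed group on N1. N1 stands next to C8 in that ring, so this group and the methoxy group sit on neighbouring ring atoms, and the methyl group on C5 stands next to N7. C8 and C5 are stereocentres in both products.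

For either member a barrier is the height above the separated molecules; no lower barrier is named where the two lie within 1.0 kcal/mol; the energies at both levels rest on the geometries optimised at B3LYP-D3(BJ)/def2-SVP; all barriers here are electronic energies in the gas phase. At B3LYP-D3(BJ)/def2-SVP one finds a barrier of 11.5 kcal/mol for the 4-(trifluoromethyl)phenyl member and of 17.0 kcal/mol for the trimethylsilyl member; the gap is 5.5 kcal/mol, and the lower barrier is the 4-(trifluoromethyl)phenyl member's. The 4-(trifluoromethyl)phenyl member comes to a barrier of 15.1 kcal/mol at B3LYP-D3(BJ)/def2-TZVP, the trimethylsilyl member to one of 21.6 kcal/mol; between the two lies a gap of 6.5 kcal/mol, the 4-(trifluoromethyl)phenyl member being the lower. The change from B3LYP-D3(BJ)/def2-SVP to B3LYP-D3(BJ)/def2-TZVP moves the 4-(trifluoromethyl)phenyl member's barrier by +3.6 kcal/mol and the trimethylsilyl member's by +4.6 kcal/mol; the trimethylsilyl member's barrier less the 4-(trifluoromethyl)phenyl member's makes a gap of +5.5 kcal/mol before the change and of +6.5 kcal/mol after, a move of 1.0 kcal/mol. Over 490 counted pairs, made of 505 reactions of this class, 4.1 kcal/mol is the median size of a barrier's move and 0.5 kcal/mol that of a gap's; eight of ten gaps move by 1.0 kcal/mol or less; of the 278 pairs whose gap is called at B3LYP-D3(BJ)/def2-SVP, the order at B3LYP-D3(BJ)/def2-TZVP is the same in 234, the reverse in none and too close to call in 44; this pair is among those counted. For a further pair of this class, the gap at B3LYP-D3(BJ)/def2-TZVP is estimated as the gap at B3LYP-D3(BJ)/def2-SVP, plus or minus 1.0 kcal/mol in eight cases of ten; a single barrier is another matter: its median move, 4.1 kcal/mol, is at least twice the gap's, 0.5 kcal/mol; none of these numbers says how accurate either level is. The gap of this pair moves by 1.0 kcal/mol, which lies within the 1.0 kcal/mol that covers eight cases of ten; the 4-(trifluoromethyl)phenyl member has the lower barrier at B3LYP-D3(BJ)/def2-SVP and at B3LYP-D3(BJ)/def2-TZVP alike: the order holds.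

How often such an estimate holds was counted on some computed cases of the class; for further cases it may hold less often.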